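What could the forecaster see? The structures, the bonds that change, the level, the medium. What could it not see? Any number of the calculation. I begin where it began, with the drawing.

The step as drawn: `CC[S:6][O:1][CH2:4][C:8]#[C:9]C1CC1>>CC[S@:6](=[O:1])[C:9](C1CC1)=[C:8]=[CH2:4]`.

Left side. An ethyl group stands on S6. S6 is bonded to O1. O1 is bonded to the methylene carbon C4. C4 is joined to C8, and C8 carries a triple bond to C9. C9 bears the cyclopropyl ring. Right side. S6 keeps the ethyl group, has a double bond to O1 and a new bond to C9. C9, C8 and C4 make up an allene, with the cyclopropyl ring still on C9 and C4 as a methylene end.

I commit to the bookkeeping. C9-S6 forms. C4-O1 breaks. C9-C8 is drawn triple on the left and double on the right. C8-C4 rises to a double bond. O1-S6 rises to a double bond. The reacting atoms S6, O1, C4, C8 and C9 form a ring of five atoms at the transition state.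

The step drawn here, read from left to right, is a [2,3]-sigmatropic rearrangement of a propargylic sulfenate to an allenyl sulfoxide.

Now the forecaster's line, told short. The forecaster reasoned that the ethyl group would be a spectator. It reasoned that the cyclopropyl group on C9 would help a little and hinder a little. Those two effects should roughly cancel. The forecaster expected a barrier like that of an unsubstituted propargylic sulfenate. The forecaster reasoned that the step would run downhill. The sulfoxide should be considerably more stable than the sulfenate with its weak sulfur-oxygen single bond. The forecaster thought the downhill run would pull the barrier down a little further. The forecaster concluded that so clearly downhill a step should have an early transition state. It expected C4-O1 to be stretched at that point. It expected C9-S6 to be still long, beyond a formed single bond.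

Now I turn to the calculation. Unless the sentence names something else, read every energy as free energy (low modes after Grimme, 1 M) at ωB97M-V/def2-TZVP on geometries from B3LYP-D3(BJ)/def2-SVP in the gas phase and every barrier as measured from the reactant at its lowest located minimum.

How high is the climb? The calculation gives a barrier of 22.8 kcal/mol at ωB97M-V/def2-TZVP//B3LYP-D3(BJ)/def2-SVP in the gas phase, in free energy (low modes after Grimme, 1 M), above the reactant at its lowest located minimum. The blind forecast of 17.0 kcal/mol for the barrier in free energy (low modes after Grimme, 1 M) above the reactant at its lowest located minimum at ωB97M-V/def2-TZVP//B3LYP-D3(BJ)/def2-SVP in the gas phase proved 5.8 kcal/mol too low. And the whole step? Its balance is a reaction energy of -2.7 kcal/mol at ωB97M-V/def2-TZVP//B3LYP-D3(BJ)/def2-SVP in the gas phase, in free energy (low modes after Grimme, 1 M), between the reactant and the product, each at its lowest located minimum. The path has a single stage.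

Next I go to the bond that breaks. On the left of the drawing I read C4-O1 at 1.43 Å at the reactant end of the path. The optimised structure of the saddle has C4-O1 at 1.93 Å at the transition state. The forecast of 1.92 Å for C4-O1 proved 0.01 Å too short, which counts as a hit.

Now the bond that forms. Its target is C9-S6 at 1.85 Å at the product end of the path. The calculation places C9-S6 at 2.33 Å at the transition state. The forecast of 2.50 Å for C9-S6 proved 0.17 Å too long.

That leaves the look of the saddle point. How far has each bond come? By bond order is meant the Wiberg bond order in the IAO basis, by charge the IAO charge, at B3LYP-D3(BJ)/def2-SVP. For the two drawn changes I read C9-S6 with a bond order of 0.38 at the transition state and C4-O1 with a bond order of 0.45. In the carbon chain I find C8-C4 with a bond order of 1.44 and C9-C8 with a bond order of 2.28. Between oxygen and sulfur I find O1-S6 with a bond order of 1.13.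

Charges come in pairs, one end of the path beside the saddle. On sulfur I have S6 with a charge of 0.31 e at the reactant end of the path and S6 with a charge of 0.65 e at the transition state. On oxygen I have O1 with a charge of -0.50 e at the reactant end of the path and O1 with a charge of -0.66 e at the transition state. At the methylene end I have C4 with a charge of -0.05 e at the reactant end of the path and C4 with a charge of -0.14 e at the transition state. At the carbon with the ring I have C9 with a charge of -0.04 e at the reactant end of the path and C9 with a charge of -0.07 e at the transition state.

Now the share of the change in bond order. For the bond that forms, C9-S6 has made 47% of its change in bond order. For the bond that breaks, C4-O1 has made 53% of its change in bond order. The two forming and breaking bonds have made 50% of their change in bond order on average. The blind forecast that the transition state would be early does not hold: the saddle point is central.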